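The reaction to be read is `COC(=O)[N:5]=[N+:9]=[N-:7].CC[C:8]#[C:3]C>>CC[c:8]1[n:5](C(=O)OC)[n:9][n:7][c:3]1C`. N5, one end of the three-nitrogen chain, carries the ester group; N7, the other end, carries no substituent, and N9 stands between them. In the alkyne, C8 bears an ethyl group and C3 a methyl group. Two bonds form, N5-C8 and N7-C3, and each joins one end of the nitrogen chain to one alkyne carbon. The product is a ring of five atoms, with the ester group still on nitrogen and the ethyl and methyl groups on two neighbouring ring carbons. The step drawn here, read from left to right, is a 1,3-dipolar cycloaddition of an azide to an alkyne.

How high is the barrier of this step? From which point on the path is it counted, and what does a change in the level of theory do to the number? Energies are given in electronic energy at ωB97M-V/def2-TZVP//B3LYP-D3(BJ)/def2-SVP in the gas phase and a barrier is counted from the separated molecules, unless something else is named. For the saddle point of this step, the calculation arrives at a barrier that comes to 21.1 kcal/mol above the separated molecules, in electronic energy at ωB97M-V/def2-TZVP//B3LYP-D3(BJ)/def2-SVP in the gas phase.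

The separated molecules are one possible zero. The azide and the alkyne also form a complex, the minimum at the reactant end of the path. Referred to this minimum, the same saddle point carries a barrier that comes to 26.2 kcal/mol above the complex of the two partners, in electronic energy at ωB97M-V/def2-TZVP//B3LYP-D3(BJ)/def2-SVP in the gas phase. How far apart do the two zeros lie? Counted from the complex of the two partners the barrier in electronic energy at B3LYP-D3(BJ)/def2-SVP in the gas phase is 8.2 kcal/mol higher than counted from the separated molecules. The depth of the complex is no sharp number here: in a double-zeta basis close partners borrow each other's basis functions, and that lowers both the complex and the transition state by a few kcal/mol against the separated molecules.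

The next question concerns the level of theory: what does one saddle point come to when the geometries stay as they are and the method of the energy changes? On the geometries optimised at B3LYP-D3(BJ)/def2-SVP, the saddle point's and those of the minima on both sides, the barrier in electronic energy above the separated molecules in the gas phase comes to 14.4 kcal/mol at B3LYP-D3(BJ)/def2-SVP, 12.7 kcal/mol at B3LYP-D3(BJ)/6-31G(d), 21.2 kcal/mol at M06-2X/6-311+G(d,p), 18.1 kcal/mol at PBE0-D3(BJ)/def2-TZVP and 21.1 kcal/mol at ωB97M-V/def2-TZVP. Each of these numbers can also be read as a shift. Set against B3LYP-D3(BJ)/def2-SVP, B3LYP-D3(BJ)/6-31G(d)//B3LYP-D3(BJ)/def2-SVP lowers the barrier, counted from the separated molecules, by 1.7 kcal/mol; both barriers are in electronic energy in the gas phase. In the same comparison, set against B3LYP-D3(BJ)/def2-SVP, M06-2X/6-311+G(d,p)//B3LYP-D3(BJ)/def2-SVP raises the barrier, counted from the separated molecules, by 6.8 kcal/mol; both barriers are in electronic energy in the gas phase. Likewise, set against B3LYP-D3(BJ)/def2-SVP, PBE0-D3(BJ)/def2-TZVP//B3LYP-D3(BJ)/def2-SVP raises the barrier, counted from the separated molecules, by 3.7 kcal/mol; both barriers are in electronic energy in the gas phase.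

Where does the step lead? The step has a reaction energy of -59.0 kcal/mol between the minima at the two ends of the path, in electronic energy at ωB97M-V/def2-TZVP//B3LYP-D3(BJ)/def2-SVP in the gas phase. The same path has a reaction energy of -56.7 kcal/mol between the minima at the two ends of the path, in electronic energy at B3LYP-D3(BJ)/def2-SVP in the gas phase.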